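In `c1coc(C/[C:5](=[O+:7]/[O-:1])[CH2:8]c2ccco2)c1>>c1coc(C/[C:5]([O:7][OH:1])=[CH:8]/c2ccco2)c1`, the bond to make is H8-O1 and the bond to break is H8-C8. As drawn, from left to right, this step is a 1,4-shift of a hydrogen from the syn alkyl group of a carbonyl oxide to its end oxygen. The molecule on the left is a carbonyl oxide. Its central carbon, C5, is double-bonded to O7, and O7 is single-bonded to the end oxygen, O1. As drawn, O7 carries a formal positive charge and O1 a formal negative charge. C5 has two further neighbours, both methylene carbons, and each of these holds a furan ring, joined through the ring carbon beside the ring oxygen. Each furan ring has five ring atoms, four carbons and one oxygen. One of the two methylene carbons is C8, and H8 is one of its two hydrogens. The other methylene carbon carries no label.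

The molecule on the right is a hydroperoxide whose oxygen chain stands on a carbon-carbon double bond, and it has no formal charges. The former H8 now sits on O1, at the end of the chain that starts from C5 and runs through O7. C8-C5 rises to a double bond, and C5-O7 drops to a single bond. C8 now has three neighbours: C5, its furan ring and its one remaining hydrogen. C5 also has three: C8, O7 and the unlabelled methylene carbon with the second furan ring.

The energies are electronic, in the gas phase; each reaction energy is taken between the reactant and the product, each at its lowest located minimum; one set of geometries, optimised at B3LYP-D3(BJ)/def2-SVP, serves both levels. This step's reaction energy is -22.4 kcal/mol at M06-2X/def2-TZVP and -20.0 kcal/mol at ωB97M-V/def2-TZVP; that is a shift of +2.4 kcal/mol. For this class (62 counted steps), the shift has a median of +1.7 kcal/mol, eight of ten from +1.3 kcal/mol to +2.2 kcal/mol; this step, one of those counted, lies over that span. For a further step of this class, add 1.7 kcal/mol to its reaction energy at M06-2X/def2-TZVP to estimate the one at ωB97M-V/def2-TZVP, give or take 0.5 kcal/mol (how far that span reaches from its median); it is the shift's spread that the margin measures: how near either level comes to the true value is another matter. This step by the rule: -22.4 kcal/mol plus 1.7 kcal/mol comes to -20.7 kcal/mol; at ωB97M-V/def2-TZVP the calculation gives -20.0 kcal/mol; the difference, 0.7 kcal/mol, is outside the margin.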